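How high is the barrier for this step, and how far along are the bonds at the transition state, when one starts from the structures alone?

Let us begin with what the forecaster could see, and what it could not. It had the structures, the bonds that change, the level and the medium. It had no number from the calculation: no energy, no length, no bond order. The step it looked at is `[CH2:1]=[O+:7][O-:4].C1CC1[CH:8]=[CH2:2]>>C1CC1[C@@H:8]1[CH2:1][O:7][O:4][CH2:2]1`. The step drawn here, read from left to right, is a 1,3-dipolar cycloaddition of a carbonyl oxide to an alkene. Partner A is `[CH2:1]=[O+:7][O-:4]`, which bears C1, O4 and O7, and partner B is `[CH2:2]=[CH:8]C1CC1`, which bears C2 and C8.

Read the drawing slowly. C1 is the methylene end of the dipole, O7 is its middle atom with the formal positive charge, and O4 is its terminal oxygen with the formal negative charge. In partner B the cyclopropyl group stands on C8, and C2 is the methylene end of the alkene. Two bonds form, C1-C8 and O4-C2. C1-O7 drops to a single bond, and so does C8-C2. The product holds a five-membered ring with two oxygens side by side.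

The forecaster judged the carbonyl oxide to be a highly reactive dipole and expected a strongly exothermic step. It reasoned that such a step should pass over a low barrier. It expected both forming bonds to be long at the saddle point. The forecaster argued that C1-C8 should be the more developed contact, since two carbons would join and the charges would favour that bond. It expected O4-C2 to be the looser contact, since a nucleophilic oxygen would attack a terminal carbon of only modest electrophilicity. With a low barrier and long bonds, the transition state should be early.

Now to the calculation, energies before geometry. The level is ωB97M-V/def2-TZVP//B3LYP-D3(BJ)/def2-SVP in the gas phase and the energies are given in electronic energy, unless something else is named; a barrier is counted from the separated molecules. Across the whole step the calculation gives a -69.6 kcal/mol reaction energy in electronic energy between the separate, relaxed molecules of the two sides at ωB97M-V/def2-TZVP//B3LYP-D3(BJ)/def2-SVP in the gas phase. The saddle point has a barrier in electronic energy above the complex of the two partners at ωB97M-V/def2-TZVP//B3LYP-D3(BJ)/def2-SVP in the gas phase that comes to 5.0 kcal/mol. Counted from the separated molecules, the step has a barrier in electronic energy above the separated molecules at ωB97M-V/def2-TZVP//B3LYP-D3(BJ)/def2-SVP in the gas phase that comes to -1.2 kcal/mol. The blind forecast of 5.0 kcal/mol for the barrier in electronic energy above the separated molecules at ωB97M-V/def2-TZVP//B3LYP-D3(BJ)/def2-SVP in the gas phase lies 6.2 kcal/mol over the calculated value. The separated molecules first bind to a complex that lies 6.2 kcal/mol below them; the saddle point lies above that complex and below the separated molecules: hence the minus sign.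

What do the partners pay to reach that geometry? The electronic distortion energy of partner B at B3LYP-D3(BJ)/def2-SVP in the gas phase, 2.3 kcal/mol, is smaller than that of partner A, 3.9 kcal/mol. Against those costs stands an electronic interaction energy of -10.6 kcal/mol between the two distorted partners at the transition state at B3LYP-D3(BJ)/def2-SVP in the gas phase.

This saddle point is the endo one, and its two forming bonds come up next. For the carbon-carbon bond, the optimised structures have a C1-C8 distance of 1.55 Å at the product end of the path and a C1-C8 distance of 2.41 Å at the transition state. The forecast of 2.20 Å for C1-C8 is 0.21 Å shorter than the calculated value. On the oxygen side, the path has an O4-C2 distance of 1.42 Å at the product end of the path and an O4-C2 distance of 2.39 Å at the transition state. The forecast of 2.30 Å for O4-C2 is 0.09 Å shorter than the calculated value and counts as a hit.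

Bond orders and charges come next. The charges are IAO charges and the bond orders are of Wiberg's kind, in the IAO basis, at B3LYP-D3(BJ)/def2-SVP. Which way does charge move between the partners? Partner A has taken up 0.07 e of charge at the transition state, and partner B has given up 0.07 e of charge at the transition state. On the orbitals, the gap from the HOMO of partner A to the LUMO of partner B at B3LYP-D3(BJ)/def2-SVP, 7.1 eV, is larger than the gap from the HOMO of partner B to the LUMO of partner A at B3LYP-D3(BJ)/def2-SVP, 4.0 eV.

How far have the bonds come? The forming bonds show a C1-C8 bond order of 0.22 at the transition state and an O4-C2 bond order of 0.20. The two drawn double bonds keep a C1-O7 bond order of 1.42 and a C8-C2 bond order of 1.69. On average the two forming bonds stand at 21% of their change in bond order. The blind forecast that the transition state would be early holds: this is an early transition state.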